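What happens when this sulfide meets this bromide, and how high is the barrier on the way?

Let us go slowly and begin with what the drawings themselves show. In `COC(C[S:4]C)OC` the sulfur S4 carries a methyl group and a methylene group, and that methylene leads on to a carbon bearing two methoxy groups. In `N#C[CH2:8][Br:5]` the methylene carbon C8 carries a cyano group and the bromine Br5. Written out, the reaction is `COC(C[S:4]C)OC.N#C[CH2:8][Br:5]>>COC(C[S@@+:4](C)[CH2:8]C#N)OC.[Br-:5]`.

As drawn, from left to right, this step is a bimolecular alkylation of a sulfide by an alkyl halide to a sulfonium salt.

Two bonds change: S4-C8 forms and C8-Br5 breaks. In the drawn product S4 bears three carbon groups and a positive charge, and Br5 stands alone as an anion.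

What might one expect from these structures alone? The forecaster pictured S4 attacking C8 from the side opposite Br5. It reasoned that both bond changes would pass through one transition state, in one stage. The forecaster thought the cyano group would make C8 more electrophilic. The forecaster judged that bromide would depart readily. The forecaster argued that the polarizable sulfur and the cyano group would let S4-C8 develop while C8-Br5 stayed substantially intact. The forecaster concluded that S4-C8 should change before C8-Br5. The transition state should sit in the centre of the path. The forecaster assumed a barrier typical of a neutral nucleophile on an activated primary carbon.

Now let us walk the path in the calculation, with two conventions in hand. Energies are given in electronic energy at B3LYP-D3(BJ)/ma-def2-SVP (with p functions on hydrogen) in a conductor-like polarizable continuum model of acetonitrile, unless something else is named, and a barrier is counted from the complex of the two partners; the geometries were optimised in that medium too. Bond orders are Wiberg bond orders in the IAO basis.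

Keep your eye on S4, C8 and Br5 as we go. At 3% of the stretch of the path in which the bonds change the electronic energy at B3LYP-D3(BJ)/ma-def2-SVP (with p functions on hydrogen) in a conductor-like polarizable continuum model of acetonitrile is 3.5 kcal/mol above the complex of the two partners, with S4-C8 at 2.91 Å (bond order 0.06), C8-Br5 at 2.07 Å (0.88).

Where does the transition state lie? The transition state lies at 49% of the stretch of the path in which the bonds change. At 49% of the stretch of the path in which the bonds change the electronic energy at B3LYP-D3(BJ)/ma-def2-SVP (with p functions on hydrogen) in a conductor-like polarizable continuum model of acetonitrile is 14.1 kcal/mol above the complex of the two partners, with S4-C8 at 2.45 Å (bond order 0.40), C8-Br5 at 2.52 Å (0.43). The blind forecast that the transition state would be central holds: the two forming and breaking bonds have made 49% of their change in bond order at the transition state, on average: by that measure (under 40% early, over 60% late) it is central; where it lies on the way, in per cent of the stretch, is another measure.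

And do S4-C8 and C8-Br5 change one after the other? The blind forecast that S4-C8 would change before C8-Br5 along the path has the numbers leaning against it: the bond orders put C8-Br5 ahead, though not by enough on every measure for a firm call.

You also asked how high the barrier is. The calculation gives a barrier in electronic energy above the complex of the two partners at ωB97M-V/def2-TZVP//B3LYP-D3(BJ)/ma-def2-SVP (with p functions on hydrogen) in a conductor-like polarizable continuum model of acetonitrile that comes to 22.2 kcal/mol. Next comes a barrier in electronic energy above the complex of the two partners at B3LYP-D3(BJ)/ma-def2-SVP (with p functions on hydrogen) in a conductor-like polarizable continuum model of acetonitrile that comes to 14.1 kcal/mol. The blind forecast of 17.0 kcal/mol for the barrier in electronic energy above the complex of the two partners at B3LYP-D3(BJ)/ma-def2-SVP (with p functions on hydrogen) in a conductor-like polarizable continuum model of acetonitrile came out 2.9 kcal/mol too high.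

How many stages does the path have? The blind forecast that the path would run in one stage holds: the path has a single stage.

Last, the point at 49% of the stretch of the path in which the bonds change is not the path's end: its energy stands 21.0 kcal/mol above the minimum at the product end of the path. The step shows a -6.9 kcal/mol reaction energy in electronic energy between the minima at the two ends of the path at B3LYP-D3(BJ)/ma-def2-SVP (with p functions on hydrogen) in a conductor-like polarizable continuum model of acetonitrile.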